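Start with what you can read off the structures as drawn: `[CH:2]#[N+:9][O-:8].Cc1cccc(/[CH:1]=[N:4]/C)c1>>Cc1cccc([C@@H:1]2[O:8][N:9]=[CH:2][N:4]2C)c1`. The step drawn here, read from left to right, is a 1,3-dipolar cycloaddition of a nitrile oxide to an imine.

Take the nitrile oxide. What sits on its carbon, C2? One hydrogen, and N9, joined to C2 by a triple bond. Next along the chain comes O8, bound to N9 by a single bond. N9 carries a formal positive charge and O8 a formal negative one. The three atoms C2, N9 and O8 form an unbranched chain, and C2 and O8 are its two ends.

Now the imine. What does C1 bear? One hydrogen and a benzene ring, and that ring has a methyl group at the position meta to C1. And N4? A methyl group of its own, with a double bond to C1. So the reacting pair in this molecule is C1 and N4, the two atoms of that double bond.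

Which atoms link up? Compare the two sides of the arrow and you can read it directly: C2 bonds to N4, and O8 bonds to C1. Two bonds form, then, C2-N4 and O8-C1. What becomes of the bonds already there? C2-N9, triple in the nitrile oxide, drops to a double bond. N4-C1 drops to a single bond. N9-O8 is drawn as a single bond on both sides of the arrow.

What is new in the product? A five-membered ring, closed through C2-N4 and O8-C1. C1 now bears O8, N4, its hydrogen and the benzene ring, and it is a stereocentre as drawn. N9 and O8 carry no formal charge.

Counted from the separated molecules; in this class two molecules meet at the saddle point; all at B3LYP-D3(BJ)/def2-SVP, geometries and harmonic frequencies too, as ideal gases at 298.15 K and 1 atm each. From electronic to Gibbs free energy a barrier adds three changes: zero-point energy, thermal enthalpy, and entropy times minus the temperature. In electronic energy 8.6 kcal/mol, in free energy 20.4 kcal/mol: this reaction's correction comes to +11.8 kcal/mol. The entropy term alone comes to +11.3 kcal/mol: at the saddle point two molecules move as one unit, and free motion has turned into vibration. In the 57 reactions counted for this class the median correction is +13.4 kcal/mol, four in five from +11.7 kcal/mol to +14.5 kcal/mol; here it lies inside that range. Among these reactions a correction of +13.4 kcal/mol brought the electronic barrier to the one in free energy, within a margin of 1.7 kcal/mol, in at least four cases in five. Here: 22.0 kcal/mol by the sum, 20.4 kcal/mol by the calculation: 1.6 kcal/mol apart, inside the margin.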